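The bonds to settle on the board are those of `Br[C:1]1=[CH:8]CCC1.C[C:3](=[O:2])[O:7][OH:6]>>Br[C@@:1]12CCC[C@@H:8]1[O:6]2.C[C:3]([OH:2])=[O:7]`: C1-O6, C8-O6 and H6-O2 form, O6-H6 and O6-O7 break. C1 and C8 both take the same oxygen, O6, and a ring closes; H6 passes from O6 to O2.

Now the one change. The bromo member carries bromine on C1. The methoxymethyl member, `COC[C:1]1=[CH:8]CCC1`, carries the methoxymethyl group on that same carbon, and the partner `C[C:3](=[O:2])[O:7][OH:6]` stays as drawn. The varied group thus sits directly on an atom that gains a bond, and C8, the other carbon taking O6, carries a hydrogen.

What does this swap do to the height of the barrier? Which of the two new carbon-oxygen bonds has come further at the transition state, and does the answer stay the same from one member to the other? What happens at O6-O7 and around H6?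

Let us fix our convention: the level is ωB97M-V/def2-TZVP//B3LYP-D3(BJ)/def2-SVP in the gas phase, the energies are given in electronic energy and a barrier is counted from the separated molecules, unless something else is named. For the barrier, the calculation finds that going from the bromo member to the methoxymethyl member lowers the barrier in electronic energy above the separated molecules at ωB97M-V/def2-TZVP//B3LYP-D3(BJ)/def2-SVP in the gas phase by 5.2 kcal/mol, from 24.0 kcal/mol to 18.8 kcal/mol.

Now we put the two saddle points side by side, bond by bond. The swap sits on C1. The bond to ask about next is C1-O6. In the optimised structures, C1-O6 at the transition state of the methoxymethyl member, 2.15 Å, is shorter than that bond at the transition state of the bromo member, 2.32 Å. To follow how each bond has travelled we need bond orders: the bond orders are of Wiberg's kind, in the IAO basis, at B3LYP-D3(BJ)/def2-SVP. On that count, the share of its change in bond order that C1-O6 has made at the transition state of the bromo member, 20%, is smaller than that at the transition state of the methoxymethyl member, 27%.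

Then we cross the ring to C8, the other end of the old double bond. What has C8-O6 done? As computed, C8-O6 at the transition state of the bromo member, 1.92 Å, is shorter than that bond at the transition state of the methoxymethyl member, 2.16 Å, and the share of its change in bond order that C8-O6 has made at the transition state of the bromo member, 43%, is larger than that at the transition state of the methoxymethyl member, 29%.

Now each member on its own terms, with the two new bonds held against each other. At the transition state of the bromo member, C8-O6 is further along than C1-O6, while C8-O6 and C1-O6 are about equally far along at the transition state of the methoxymethyl member.

That leaves the oxygen-oxygen bond and the hydrogen in transit. For O6-O7 the board now holds O6-O7 measuring 1.85 Å at the transition state of the bromo member beside O6-O7 measuring 1.82 Å at the transition state of the methoxymethyl member. Then the remaining comparisons: the two members are about the same in the H6-O2 distance, the O6-H6 distance, the share of its change in bond order that H6-O2 has made, the share of its change in bond order that O6-H6 has made and the share of its change in bond order that O6-O7 has made, all at the transition state.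

Where on the path do these saddle points stand? The transition state is early in both members. At the end of the path, with the ring closed, the reaction energy in electronic energy between the separate, relaxed molecules of the two sides at ωB97M-V/def2-TZVP//B3LYP-D3(BJ)/def2-SVP in the gas phase for the methoxymethyl member, -54.3 kcal/mol, is lower than that for the bromo member, -53.0 kcal/mol.

One question remains. Does the C1-O6 distance at the transition state go along with the barrier in this pair? In this pair the lower barrier in electronic energy above the separated molecules at ωB97M-V/def2-TZVP//B3LYP-D3(BJ)/def2-SVP in the gas phase goes with the shorter C1-O6 distance at the transition state.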